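The forecaster could see the structures, the bonds that change, the level and the medium, and it could see no number of the calculation. The step as drawn is `COc1ccc([C:8]#[N+:6][S-:2])cc1.C[C:3]#[C:4]Br>>COc1ccc(-[c:8]2[n:6][s:2][c:3](C)[c:4]2Br)cc1`. The step drawn here, read from left to right, is a 1,3-dipolar cycloaddition of a nitrile sulfide to an alkyne. Partner A is `COc1ccc([C:8]#[N+:6][S-:2])cc1`, which bears S2, N6 and C8, and partner B is `C[C:3]#[C:4]Br`, which bears C3 and C4. Partner A is a chain of three atoms, S2, N6 and C8, with a formal positive charge on N6 and a formal negative charge on S2. C8 is triply bonded to N6 and carries a benzene ring, and the para position of that ring holds a methoxy group. In partner B a triple bond joins C3 and C4; C3 carries a methyl group and C4 carries the bromine. The new bonds are C8-C4 and S2-C3. The product holds a five-membered ring with one nitrogen and one sulfur. Every atom of the two reactants stands in the product. In the ring, C4 lies between C8 and C3, and S2 lies between N6 and C3.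

The forecaster reasoned that nitrile sulfides were reactive dipoles with small frontier gaps. The forecaster judged partner B a reasonable acceptor. The methoxy group should raise the donor character of the dipole and should nudge the barrier down. The forecaster inferred from these points an estimate of the barrier above the complex of the two partners. The forecaster reasoned that sulfur was large and formed long bonds. S2-C3 should therefore be the longer of the two contacts at the transition state. Both contacts should still lie well beyond their product values, and the forecaster guessed a length for each. A barrier of the guessed size and a strongly exothermic ring closure should place the transition state early, closer to the reactants than to the product.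

What, then, does the calculation find for the geometry? The optimised ring has C8-C4 at 1.45 Å at the product end of the path and S2-C3 at 1.73 Å. Along the path the bonds change in one stage. The computed geometry of the saddle point has C8-C4 at 2.38 Å at the transition state, and the forecast of 2.25 Å for C8-C4 came out 0.13 Å too short, which counts as a hit. Turning to the sulfur end, the geometry shows S2-C3 at 2.70 Å. The forecast of 2.55 Å for S2-C3 came out 0.15 Å too short, which counts as a hit.

How far have the two contacts come in their bonding? The charges are IAO charges and the bond orders are of Wiberg's kind, in the IAO basis, at B3LYP-D3(BJ)/def2-SVP. The computed values are C8-C4 with a bond order of 0.20 at the transition state and S2-C3 with a bond order of 0.23. The two triple bonds of the drawing appear as C8-N6 with a bond order of 2.20 and C4-C3 with a bond order of 2.52. On the scale that runs from one end of the path to the other, C8-C4 stands at 17% of its change in bond order, and S2-C3 stands at 19% of its change in bond order. The two forming bonds have made 18% of their change in bond order on average. At the transition state, S2-C3 and C8-C4 are about equally far along. As to the position of the saddle point on the path, the blind forecast that the transition state would be early holds: the transition state is early.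

Where does the charge go? S2 has a charge of -0.12 e on S2 at the reactant end of the path, then a charge of 0.01 e on S2 at the transition state. C4 shows a charge of -0.23 e on C4 at the reactant end of the path, then a charge of -0.26 e on C4 at the transition state. Counted over whole molecules, partner A has given up 0.10 e of charge at the transition state, and partner B has taken up 0.10 e of charge at the transition state.

How high is the step, and what does this geometry cost? Energies are given in electronic energy at ωB97M-V/def2-TZVP//B3LYP-D3(BJ)/def2-SVP in the gas phase, unless something else is named, and a barrier is counted from the complex of the two partners. The electronic distortion energy of partner B at B3LYP-D3(BJ)/def2-SVP in the gas phase, 13.2 kcal/mol, is larger than that of partner A, 11.9 kcal/mol. The two partners then meet with an electronic interaction energy of -15.9 kcal/mol between the two distorted partners at the transition state at B3LYP-D3(BJ)/def2-SVP in the gas phase. The 11.9 kcal/mol of electronic energy to distort partner A, the 13.2 kcal/mol of electronic energy to distort partner B and the electronic interaction energy of -15.9 kcal/mol between them add up to the barrier of 9.2 kcal/mol in electronic energy above the separated molecules at B3LYP-D3(BJ)/def2-SVP in the gas phase. Continuum models of the medium come next, each applied to that same climb. Going from the gas phase to a conductor-like polarizable continuum model of toluene at B3LYP-D3(BJ)/def2-SVP, in electronic energy, raises the barrier, counted from the separated molecules, by 1.3 kcal/mol. Going from the gas phase to a conductor-like polarizable continuum model of acetonitrile at B3LYP-D3(BJ)/def2-SVP, in electronic energy, raises the barrier, counted from the separated molecules, by 2.6 kcal/mol. The path as a whole has a reaction energy in electronic energy between the minima at the two ends of the path at ωB97M-V/def2-TZVP//B3LYP-D3(BJ)/def2-SVP in the gas phase that comes to -81.2 kcal/mol. Several functionals then evaluate the climb from the complex. One evaluation gives a barrier of 16.9 kcal/mol in electronic energy above the complex of the two partners at PBE0-D3(BJ)/def2-SVP//B3LYP-D3(BJ)/def2-SVP in the gas phase. Another gives a barrier of 20.2 kcal/mol in electronic energy above the complex of the two partners at M06-2X/6-31G(d)//B3LYP-D3(BJ)/def2-SVP in the gas phase. A third gives a barrier of 21.1 kcal/mol in electronic energy above the complex of the two partners at M06-2X/def2-TZVP//B3LYP-D3(BJ)/def2-SVP in the gas phase. The reference value is a barrier of 19.4 kcal/mol in electronic energy above the complex of the two partners at ωB97M-V/def2-TZVP//B3LYP-D3(BJ)/def2-SVP in the gas phase. The blind forecast of 15.0 kcal/mol for the barrier in electronic energy above the complex of the two partners at ωB97M-V/def2-TZVP//B3LYP-D3(BJ)/def2-SVP in the gas phase came out 4.4 kcal/mol too low.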